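Question: how high is the barrier for the shift of the cyano group from carbon to nitrogen in `C=[C:8]([C:5]#N)/[C:7](C)=[N:4]/O`, and how does the number move when the level of theory is changed?

At the saddle point the reacting atoms N4, C5, C8 and C7 form a ring of four atoms. The labelled reactant `C=[C:8]([C:5]#N)/[C:7](C)=[N:4]/O` shows how this ring is built. C8 carries the cyano carbon C5 and a terminal methylene group. C8 is joined to C7, which carries a methyl group and is doubly bonded to N4, and N4 carries the hydroxy group. In the product `C=[C:8]=[C:7](C)[N:4](O)[C:5]#N` the cyano carbon stands on nitrogen. Reading one structure against the other, N4-C5 forms and C8-C5 breaks. C7-C8 rises to a double bond, so that C8 now holds two double bonds in a row, and C7-N4 drops to a single bond. The whole change reads `C=[C:8]([C:5]#N)/[C:7](C)=[N:4]/O>>C=[C:8]=[C:7](C)[N:4](O)[C:5]#N`.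

The saddle point and the minima on both sides of it were optimised at B3LYP-D3(BJ)/def2-SVP, and each other level is a single point on these structures. What does the climb to the four-membered ring cost at the geometry's own level? What do the other three levels make of the same climb? Where does the product end of the path lie?

As a convention, energies are given in electronic energy at B3LYP-D3(BJ)/def2-SVP in the gas phase, unless something else is named, and a barrier is counted from the minimum at the reactant end of the path. For the climb itself, the barrier in electronic energy above the minimum at the reactant end of the path in the gas phase, always with the saddle point and the minima on both sides as optimised at B3LYP-D3(BJ)/def2-SVP, comes to 75.6 kcal/mol at B3LYP-D3(BJ)/def2-SVP, 75.2 kcal/mol at B3LYP/def2-SVP, 81.0 kcal/mol at M06-2X/def2-TZVP and 80.9 kcal/mol at ωB97M-V/def2-TZVP.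

Next comes the energy of the product end of the path. At the geometry's own level the calculation finds a 38.9 kcal/mol reaction energy in electronic energy between the minima at the two ends of the path at B3LYP-D3(BJ)/def2-SVP in the gas phase. Leaving out the dispersion term yields a 38.2 kcal/mol reaction energy in electronic energy between the minima at the two ends of the path at B3LYP/def2-SVP//B3LYP-D3(BJ)/def2-SVP in the gas phase. The third level in the row has a 38.5 kcal/mol reaction energy in electronic energy between the minima at the two ends of the path at M06-2X/def2-TZVP//B3LYP-D3(BJ)/def2-SVP in the gas phase. The fourth has a 39.6 kcal/mol reaction energy in electronic energy between the minima at the two ends of the path at ωB97M-V/def2-TZVP//B3LYP-D3(BJ)/def2-SVP in the gas phase.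

Now the shifts of the barrier, in the same order of levels. Set against B3LYP-D3(BJ)/def2-SVP, B3LYP/def2-SVP//B3LYP-D3(BJ)/def2-SVP moves the barrier, counted from the minimum at the reactant end of the path, by 0.4 kcal/mol, which counts as about the same, both in electronic energy in the gas phase. Set against B3LYP-D3(BJ)/def2-SVP, M06-2X/def2-TZVP//B3LYP-D3(BJ)/def2-SVP raises the barrier, counted from the minimum at the reactant end of the path, by 5.4 kcal/mol, both in electronic energy in the gas phase. Set against B3LYP-D3(BJ)/def2-SVP, ωB97M-V/def2-TZVP//B3LYP-D3(BJ)/def2-SVP raises the barrier, counted from the minimum at the reactant end of the path, by 5.3 kcal/mol, both in electronic energy in the gas phase.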